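The reaction as drawn: `c1nc(c2c(=O)ccn(c2n1)[C@@H]1[C@]([C@H](O)[C@@H](CO)O1)([C:1]#[CH:2])O)N.c1([N:7]=[N+:5]=[N-:3])ccc(cc1)OC>>c1nc2n(ccc(=O)c2c(N)n1)[C@H]1O[C@H](CO)[C@@H](O)[C@]1(O)[c:1]1[cH:2][n:3][n:5][n:7]1-c1ccc(OC)cc1`.

In the substrate, C1 and C2 are the two carbons of a triple bond at the end of a side arm. C2 bears a hydrogen. C1 is joined to a carbon of the sugar ring, and that carbon also bears a hydroxyl group. The same sugar ring carries a two-ring heterocycle with an amino group and a ring carbonyl. In the anisyl azide, N7 is bonded to the ring with the methoxy group, N5 is the central nitrogen and N3 is the terminal one. Two bonds form, C2-N3 and C1-N7. The product holds a new five-membered ring.

This is a cycloaddition of an azide to a terminal alkyne that gives the 1,5-triazole.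

What barrier do the structures suggest? The forecaster was shown the structures, the bonds that change, the method and the questions, and no number. The forecaster reasoned that the azide must bend and the alkyne must distort before much bonding is gained. The hydroxyl-bearing carbon beside the alkyne was thought to be only mildly electron-withdrawing. The methoxy group should have little effect on the barrier. The forecaster thought that some attraction between the two molecules might be lost in the reactive arrangement. It also expected some cost from the aryl group coming close to the quaternary sugar carbon. The forecaster expected a barrier a little above that of a simple azide and alkyne pair.

How long should the two forming bonds be at the transition state? The forecaster expected N3 to approach the exposed carbon C2 with ease and to give the shorter distance. It reasoned that C1 bears the tertiary sugar carbon, and it expected C1-N7 to stay further back for that reason.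

Now the calculation. The source of both energies and geometries is a neural network potential, OrbMol v2. The potential mimics ωB97M-V with def2-TZVPD. A small network taught on similar steps at the potential's target DFT level corrected geometries and energies alike. The measure is gas-phase electronic energy, from the complex of the two partners.

How large is the barrier? The calculation returns a barrier that comes to 26.4 kcal/mol. The blind forecast of 24.0 kcal/mol for the barrier came out 2.4 kcal/mol too low. The barrier starts from a single arrangement and conformer of the partners, and a lower one is not ruled out.

And the step as a whole? It carries an energy of reaction of -71.7 kcal/mol from the first minimum to the last.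

The charges and the Wiberg bond orders are from GFN2-xTB. What do the bonds look like at the transition state? In the three bonds of the two reacting groups, the optimised structure shows C2-C1 with a bond order of 2.58 at the transition state, N7-N5 with a bond order of 1.48 and N5-N3 with a bond order of 2.04. The two forming bonds appear as C2-N3 with a bond order of 0.30 and C1-N7 with a bond order of 0.23.

What remains is the distances. For scale, the product has C2-N3 measuring 1.35 Å at the path's end and C1-N7 measuring 1.36 Å at the path's product end.

Back at the saddle point, the computed structure has C2-N3 measuring 2.06 Å at the saddle. The guess of 2.02 Å for C2-N3 proved 0.04 Å too short.

The other forming bond appears as C1-N7 measuring 2.19 Å at the saddle. The guess of 2.24 Å for C1-N7 turned out 0.05 Å too long.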